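Read off the left side of `CN(C)C(=O)C1=[CH:10][C@@H:8]2[N:7]=[N:5][C@@:3]1(C)[N:9]=[N:6]2>>CN(C)C(=O)c1[c:3](C)[n:5][n:7][cH:8][cH:10]1.[N:6]#[N:9]`, bridgehead C3 carries a methyl group and bridgehead C8 a single hydrogen, while the carbon next to C3 carries a dimethylamide group and is doubly bonded to C10, which bears a hydrogen and is joined to C8. The step drawn here, read from left to right, is a retro-Diels-Alder loss of dinitrogen from the bicyclic adduct of an azine and an alkyne.

The reactant is a bicycle with three two-atom bridges between C3 and C8: N5 and N7, drawn with a double bond; N9 and N6, also drawn with a double bond; and the carbon-carbon double bond that ends at C10. Any two of these bridges make up a six-membered ring with the bridgeheads. Two bonds break, C3-N9 and N6-C8, and they release the bridge of N9 and N6. N9-N6 rises to the triple bond of dinitrogen. The other two bridges and the bridgeheads make up the other product, whose new ring is a pyridazine. C3-N5, C8-N7 and C8-C10 gain double-bond character in it, and N7-N5 drops from the double bond drawn in the reactant to a ring bond of the pyridazine. In that ring C3 bears the methyl group, next to the carbon with the dimethylamide group, and C8 bears its hydrogen, between N7 and C10.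

One level throughout, B3LYP-D3(BJ)/def2-SVP, geometries and harmonic frequencies included; 298.15 K, an ideal gas at 1 atm; in this class one molecule passes through the saddle point; each barrier is taken from the reactant at its lowest located minimum. A free energy of activation holds more than the electronic barrier: the changes in zero-point energy and thermal enthalpy, and the entropy change times minus the temperature. On this step a correction of -0.7 kcal/mol links the electronic barrier, 1.3 kcal/mol, to the barrier in free energy, 0.6 kcal/mol. Over 53 counted steps of the class: a median correction of -0.8 kcal/mol, -1.0 kcal/mol to -0.7 kcal/mol for four in five; this step's correction lies at the upper end of that range. With only the electronic barrier of a further step in hand: take off 0.8 kcal/mol, keep 0.2 kcal/mol as margin; at least four of five counted steps lay inside. What the median correction gives here, 0.5 kcal/mol, misses the computed 0.6 kcal/mol by 0.1 kcal/mol: inside the margin.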